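`C[c:7]1[n:5][n:10][cH:9][n:2][n:11]1.CS(=O)(=O)/[CH:1]=[CH:4]/C>>CS(=O)(=O)[C@H:1]1[C@H:9]2[N:10]=[N:5][C@:7](C)([N:11]=[N:2]2)[C@@H:4]1C`

`C[c:7]1[n:5][n:10][cH:9][n:2][n:11]1.C/[CH:4]=[CH:1]/C>>C[C@@:7]12[N:5]=[N:10][C@@H:9]([N:2]=[N:11]1)[C@@H:1](C)[C@@H:4]2C`

Taken from left to right as drawn, each of the two reactions is a Diels-Alder reaction of an azine with an alkene or allene.

Both reactions share one left-hand partner, the six-membered ring of C7, N5, N10, C9, N2 and N11, with a methyl group on C7 and a hydrogen on C9. The second molecule on the left is in each case an open-chain alkene with the double bond C4-C1, and C4 carries a methyl group. On the right-hand side of each reaction stands one bicyclic molecule, with C7 and C9 as bridgeheads linked by three bridges: N5 and N10, N2 and N11, C4 and C1. Two bonds form, C7-C4 and C9-C1. The double bond between C4 and C1 is gone: C4-C1 drops to a single bond. In the ring, C7-N11, N2-C9, C7-N5 and N10-C9 each drop to a single bond, while N11-N2 and N5-N10 each rise to a double bond. The one group that changes stands on C1: the methylsulfonyl member has a methylsulfonyl group there, attached through sulfur, and the methyl member has a methyl group. On both sides of each reaction that group sits directly on C1, an atom whose bonds change.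

Neither the kind of energy nor the level changes: each number is an electronic reaction energy at B3LYP-D3(BJ)/def2-SVP; both reaction energies are defined alike: the difference between the separate, relaxed molecules of the two sides, with the left-hand side subtracted; a difference of 1.0 kcal/mol or less is too close to call; above that, the lower reaction energy is the more negative or less positive one; in the solvent model no structure is relaxed again: reactants and products stand as optimised in the gas phase.

The methylsulfonyl member has a reaction energy of -21.4 kcal/mol in the gas phase, the methyl member one of -21.5 kcal/mol: a difference of 0.1 kcal/mol, too close to call.

For the reaction energy in a conductor-like polarizable continuum model of acetonitrile the calculation returns -19.9 kcal/mol for the methylsulfonyl member and -21.2 kcal/mol for the methyl member: the methyl member is lower in reaction energy by 1.3 kcal/mol.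

Run the methyl member's reaction forwards and the methylsulfonyl member's backwards, on paper: the energy of that exchange is the methyl member's reaction energy less the methylsulfonyl member's.

The step from the gas phase to the conductor-like model of acetonitrile changes the reaction energy of the methylsulfonyl member by +1.5 kcal/mol and that of the methyl member by +0.3 kcal/mol; the difference was -0.1 kcal/mol and becomes -1.3 kcal/mol: a change of 1.2 kcal/mol.

Within the class (319 counted pairs from 277 reactions), this change of medium shifts a reaction energy by 1.5 kcal/mol and the difference within a pair by 0.7 kcal/mol, median sizes; in eight pairs out of ten the difference changes by at most 1.3 kcal/mol; a lower member can be named in the gas phase in 233 pairs: in the conductor-like model of acetonitrile the same member is lower in 207, the other in none, and the call is too close in 26; this pair was itself counted for the class.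

For a pair of the class that was not counted, take the difference in the conductor-like model of acetonitrile to be its value in the gas phase: within 1.3 kcal/mol of that value eight times out of ten; the ranking is kept in 207 of 233 ranked pairs; for a single reaction energy the median shift is 1.5 kcal/mol: at least twice a difference's 0.7 kcal/mol; agreement between the two settings is counted; the accuracy of the continuum model is a separate matter.

In this pair the difference changes by 1.2 kcal/mol, within the rule's 1.3 kcal/mol; no ranking can be given in the gas phase; in the conductor-like model of acetonitrile the methyl member is the lower.

How often such an estimate holds was counted on some computed cases of the class; for further cases it may hold less often.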